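Note to self on what "the barrier" means for this one. Reading the left side of `C1C[N+:9]([O-:7])=[CH:8]C1.CCC[C:3]#[N:6]>>CCC[C:3]1=[N:6][C@@H:8]2CCC[N:9]2[O:7]1`: the five-membered ring holds N9 and C8 side by side, with three methylene groups closing the loop. N9 carries the formal plus charge and bears O7, which carries the formal minus charge. C8 has one hydrogen and a ring methylene on it, and it is drawn double to N9. In the other molecule, C3 bears the straight propyl chain and is drawn triple to N6, and N6 has nothing else attached. The step drawn here, read from left to right, is a 1,3-dipolar cycloaddition of a nitrone to a nitrile.

Two bonds form: C8-N6 and O7-C3. The new ring runs through C3, N6, C8, N9 and O7, five atoms, and it shares the C8-N9 bond with the old ring. C8-N9 drops to a single bond. N6-C3 is drawn double on the right, with the propyl chain still on C3. C8 carries a defined stereocentre in the drawn product.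

Open points: how high is the saddle point of this step? If the geometries stay put and only the energy method changes, how far does that number move? And where does the path end?

A convention for everything below: unless something else is named, an energy here is an electronic energy at ωB97M-V/def2-TZVP on geometries from B3LYP-D3(BJ)/def2-SVP in the gas phase, and a barrier is counted from the separated molecules. On that footing, the calculation arrives at a barrier of 10.6 kcal/mol in electronic energy above the separated molecules at ωB97M-V/def2-TZVP//B3LYP-D3(BJ)/def2-SVP in the gas phase.

Now the other levels, on one shared set of structures: the barrier in electronic energy above the separated molecules in the gas phase, always with the saddle point and the minima on both sides as optimised at B3LYP-D3(BJ)/def2-SVP, comes to 7.9 kcal/mol at B3LYP-D3(BJ)/def2-SVP, 7.9 kcal/mol at B3LYP-D3(BJ)/6-31G(d), 12.8 kcal/mol at B3LYP-D3(BJ)/def2-TZVP, 14.0 kcal/mol at ωB97X-D/def2-TZVP and 10.6 kcal/mol at ωB97M-V/def2-TZVP. Each shift is counted against the level of the geometries. The swap of basis set to the one in this next clause leaves the number in place: in electronic energy in the gas phase, the change from B3LYP-D3(BJ)/def2-SVP to B3LYP-D3(BJ)/6-31G(d)//B3LYP-D3(BJ)/def2-SVP moves the barrier, counted from the separated molecules, by 0.0 kcal/mol, which counts as about the same. Keeping the same functional, in electronic energy in the gas phase, the change from B3LYP-D3(BJ)/def2-SVP to B3LYP-D3(BJ)/def2-TZVP//B3LYP-D3(BJ)/def2-SVP raises the barrier, counted from the separated molecules, by 4.9 kcal/mol. With a new functional on that basis, in electronic energy in the gas phase, the change from B3LYP-D3(BJ)/def2-SVP to ωB97X-D/def2-TZVP//B3LYP-D3(BJ)/def2-SVP raises the barrier, counted from the separated molecules, by 6.1 kcal/mol.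

Last, the end of the path. The step has a reaction energy of -13.6 kcal/mol in electronic energy between the minima at the two ends of the path at B3LYP-D3(BJ)/def2-SVP in the gas phase. The step also has a reaction energy of -17.8 kcal/mol in electronic energy between the minima at the two ends of the path at ωB97M-V/def2-TZVP//B3LYP-D3(BJ)/def2-SVP in the gas phase.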